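`COc1cccc([S@:5](=O)[O:6][CH2:7][C:2](Cl)=[CH2:9])c1`

How does the allyl unit of this sulfinate move from oxygen to sulfur, and how high is the barrier on the way?

Begin with the ring of five atoms in which the bonds change, S5, O6, C7, C2 and C9, and read it off the drawing: `COc1cccc([S@:5](=O)[O:6][CH2:7][C:2](Cl)=[CH2:9])c1>>COc1cccc([S:5](=O)([CH2:9][C:2](Cl)=[CH2:7])=[O:6])c1`.

The step drawn here, read from left to right, is a [2,3] rearrangement of an allyl sulfinate to an allyl sulfone.

On the left, S5 carries O6, O6 carries the methylene carbon C7, and C7 is joined to C2. C2 bears the chlorine and is double-bonded to the terminal carbon C9. S5 also holds a doubly bonded oxygen and the benzene ring with its methoxy group in the meta position. On the right, S5 is bonded to C9, and the double bond lies between C2 and C7.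

So C9-S5 forms and C7-O6 breaks. C2-C7 rises to a double bond, C9-C2 drops to a single bond, and O6-S5 rises to a double bond.

That leaves several open questions. Does the path pass through an intermediate? If the two bonds change in the same step, does one run ahead of the other? Where does the saddle point lie between the two ends?

Take the path itself. The path runs in one stage, through a saddle point with a single imaginary frequency of 356i cm-1. The two bonds start from C7-O6 measuring 1.42 Å at the reactant end of the path and finish at C9-S5 measuring 1.84 Å at the product end of the path, and the saddle point has lengths of 2.49 Å for C9-S5 and 2.00 Å for C7-O6 at the transition state.

How far has each bond come? Charges are IAO charges and bond orders are Wiberg bond orders in the IAO basis, at B3LYP-D3(BJ)/def2-SVP. The optimised structure has a C9-S5 bond order of 0.25 at the transition state and a C7-O6 bond order of 0.40. C9-S5 has made 34% of its change in bond order, and C7-O6 has made 59% of its change in bond order. Along the path C9-S5 lags behind C7-O6. The two forming and breaking bonds have made 46% of their change in bond order on average at the transition state, and the transition state is central.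

Which atom takes up the charge as the carbon-oxygen bond opens? The calculation has O6 with a charge of -0.56 e at the reactant end of the path and then O6 with a charge of -0.72 e at the transition state. Along the same stretch of path come S5 with a charge of 1.23 e at the reactant end of the path and then S5 with a charge of 1.46 e at the transition state.

Now for the height of the climb. What follows is electronic energy at PBE0-D3(BJ)/def2-SVP on geometries from B3LYP-D3(BJ)/def2-SVP in the gas phase, with each barrier counted from the reactant at its lowest located minimum, wherever nothing else is named. The calculation gives a 37.7 kcal/mol barrier at PBE0-D3(BJ)/def2-SVP//B3LYP-D3(BJ)/def2-SVP in the gas phase, in electronic energy, above the reactant at its lowest located minimum.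

And where does the step end? It closes with a reaction energy of -0.2 kcal/mol at PBE0-D3(BJ)/def2-SVP//B3LYP-D3(BJ)/def2-SVP in the gas phase, in electronic energy, between the reactant and the product, each at its lowest located minimum. A basis as small as def2-SVP describes oxidised sulfur poorly. For steps of this kind the more reliable ωB97M-V/def2-TZVP puts the reaction energy about 10 kcal/mol lower than PBE0-D3(BJ)/def2-SVP does, which would make it about -10 kcal/mol for this step.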